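`O[C:7](O)=[O:8].[H]/N=[CH:4]\[NH2:9]`

On the carbonyl carbon C7 of carbonic acid sit two hydroxyl groups beside the carbonyl oxygen O8, and on C4 of formamidine sit the hydrogen H4, an imino nitrogen and the amino nitrogen N9, which carries H9 and one further hydrogen: `O[C:7](O)=[O:8].[H]/N=[CH:4]\[NH2:9]>>O[CH:7](O)[OH:8].N=[C:4]=[NH:9]`. Sorted by what happens to the bonds, this step stands with steps that start from two molecules, from a public data set, recomputed alike, in which likewise a carbon-hydrogen bond forms, a hydrogen-oxygen bond forms, a carbon-hydrogen bond breaks, a hydrogen-nitrogen bond breaks, a carbon-nitrogen single bond becomes a double bond and a carbon-oxygen double bond becomes a single bond. The class takes in which changing bonds share an atom and leaves out all else in a structure; in size the members go up to 9 non-hydrogen atoms. Both hydrogens that move come from formamidine, and both end on carbonic acid. H4 passes from carbon to carbon: C4-H4 breaks and C7-H4 forms. H9 passes from nitrogen to oxygen: N9-H9 breaks and O8-H9 forms. The double bond C7-O8 drops to a single bond, and N9-C4 rises to a double bond. At the saddle point the reacting atoms C4, H4, C7, O8, H9 and N9 form a ring of six atoms. One product is methanetriol, in which C7 now bears one hydrogen and three hydroxyl groups. The other is carbodiimide, in which C4 bears no hydrogen and stands between two double bonds to nitrogen, while N9 is left with one hydrogen. Electronic energies in the gas phase, barriers from the separated molecules; both levels on geometries from B3LYP-D3(BJ)/def2-SVP. This step's barrier is 63.9 kcal/mol at M06-2X/def2-TZVP and 65.8 kcal/mol at ωB97M-V/def2-TZVP: it moves by +1.9 kcal/mol. For that change the class's median is +1.3 kcal/mol over 47 steps computed alike; eight of ten lie between +0.7 kcal/mol and +2.2 kcal/mol; this step lies inside that span. For a next step of this class computed alike, add the class's median to its barrier at M06-2X/def2-TZVP and allow 0.9 kcal/mol either way for the barrier at ωB97M-V/def2-TZVP: it held in eight of ten or more of these steps. Taken as it is, this step's barrier at M06-2X/def2-TZVP misses the one at ωB97M-V/def2-TZVP by 1.9 kcal/mol; with the median added the sum reads 65.2 kcal/mol and misses by 0.6 kcal/mol: within the allowance. The 47 steps counted include this step.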